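`Br[C:9]1=[C:7](c2ccccc2)[C@H:8]2CC[C@@H:4]1[C:5]2=[O:3]>>[O+:3]#[C-:5].Br[C:9]1=[CH:4]CC[CH:8]=[C:7]1c1ccccc1`

`F[C:9]1=[C:7](c2ccccc2)[C@@H:8]2CC[C@H:4]1[C:5]2=[O:3]>>[O+:3]#[C-:5].F[C:9]1=[CH:4]CC[CH:8]=[C:7]1c1ccccc1`

Each of the two reactions drawn here, read from left to right, is a cheletropic loss of carbon monoxide from a cyclic ketone to a diene.

Both the bromo member and the fluoro member are built on one skeleton: a bicyclic ketone with a six-membered carbon ring made up of C4, C9, C7, C8 and two methylene carbons, spanned between the bridgehead atoms C4 and C8 by the one-carbon carbonyl bridge C5. The ring holds a double bond between C9 and C7, and a phenyl group stands on C7 in each member. The bond changes are the same in both reactions. Two bonds break, C4-C5 and C8-C5, and the bridge carbon C5 departs with its oxygen O3. Within the ring, C4-C9 rises to a double bond, C7-C8 rises to a double bond, and C9-C7 drops to a single bond; in the departing bridge, C5-O3 rises to a triple bond. The one group that is changed is the halogen on C9: a bromine atom in the bromo member, a fluorine atom in the fluoro member. C9 is bonded to neither C5 nor O3; it sits next to C4, one of the two atoms that lose a bond to C5, and two bonds from C8 by way of C7. The products are carbon monoxide, the same for both, and a six-membered ring diene that carries the halogen on C9 and the phenyl group on C7, with the two methylene carbons linking C4 and C8.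

All barriers here are electronic energies in the gas phase; for either member a barrier is the height above the reactant at its lowest located minimum; the geometries come from B3LYP-D3(BJ)/def2-SVP for both levels; at 1.0 kcal/mol or less a gap counts as too close to call.

The barriers at B3LYP/def2-SVP are 37.5 kcal/mol for the bromo member and 36.4 kcal/mol for the fluoro member; the gap is 1.1 kcal/mol, and the lower barrier is the fluoro member's.

The bromo member's barrier stands at 36.5 kcal/mol and the fluoro member's at 35.6 kcal/mol at B3LYP-D3(BJ)/def2-SVP, a gap of 0.9 kcal/mol: too close to call.

The barriers move by -1.0 kcal/mol for the bromo member and by -0.8 kcal/mol for the fluoro member between B3LYP/def2-SVP and B3LYP-D3(BJ)/def2-SVP; the gap, the fluoro member's barrier less the bromo member's, goes from -1.1 kcal/mol to -0.9 kcal/mol: a move of 0.2 kcal/mol.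

For the 320 pairs counted in this class, which 264 reactions make up, the median size of a barrier's move is 1.0 kcal/mol, that of a gap's move 0.3 kcal/mol; 0.6 kcal/mol or less is the move of eight gaps in ten; among the 129 pairs with a called gap at B3LYP/def2-SVP the order is the same at B3LYP-D3(BJ)/def2-SVP for 110, the other way round for none and too close to call for 19; the count takes in this pair too.

With a further pair of the class in view, carry the gap over from B3LYP/def2-SVP to B3LYP-D3(BJ)/def2-SVP unchanged and allow 0.6 kcal/mol, which covers eight cases of ten; the barriers themselves move at least twice as far: 1.0 kcal/mol in the median against 0.3 kcal/mol; none of these numbers says how accurate either level is.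

For this pair the gap's move is 0.2 kcal/mol: within the 0.6 kcal/mol that covers eight cases of ten; the order of the two is called at B3LYP/def2-SVP and too close to call at B3LYP-D3(BJ)/def2-SVP.

How often such an estimate holds was counted on some computed cases of the class; for further cases it may hold less often.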